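Two bonds form in `C=C[N:1]=[N+:7]=[N-:9].C[C:8]#[C:3]C1CCC1>>C=C[n:1]1[n:7][n:9][c:8](C)[c:3]1C1CCC1`: N1-C3 and N9-C8, and none breaks. N1 is the azide nitrogen that carries the vinyl group, and N9 is the terminal azide nitrogen. C3 is the alkyne carbon bearing the four-membered carbon ring, and C8 is the alkyne carbon bearing the methyl group. The product has a five-membered ring made of N1, N7, N9, C8 and C3, with the vinyl group on N1. The step drawn here, read from left to right, is a 1,3-dipolar cycloaddition of an azide to an alkyne.

The saddle point and the minima on both sides were optimised at B3LYP-D3(BJ)/def2-SVP. Every other level in these notes is a single point on those geometries. Open questions for later me: how high is the barrier, what is the reaction energy, and how far do the two numbers differ from level to level? Unless something else is named, barriers are counted from the separated molecules and given in electronic energy, in the gas phase, at B3LYP-D3(BJ)/def2-SVP.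

Start with the level of the optimisation. The calculation gives a barrier that comes to 14.2 kcal/mol in electronic energy above the separated molecules at B3LYP-D3(BJ)/def2-SVP in the gas phase. Beside it stands a reaction energy that comes to -68.8 kcal/mol in electronic energy between the separate, relaxed molecules of the two sides at B3LYP-D3(BJ)/def2-SVP in the gas phase.

Next, B3LYP/6-31G(d). On those geometries I get a barrier that comes to 19.6 kcal/mol in electronic energy above the separated molecules at B3LYP/6-31G(d)//B3LYP-D3(BJ)/def2-SVP in the gas phase. For the two sides, the entry is a reaction energy that comes to -62.6 kcal/mol in electronic energy between the separate, relaxed molecules of the two sides at B3LYP/6-31G(d)//B3LYP-D3(BJ)/def2-SVP in the gas phase. Going from B3LYP-D3(BJ)/def2-SVP to B3LYP/6-31G(d)//B3LYP-D3(BJ)/def2-SVP, in electronic energy in the gas phase, raises the barrier, counted from the separated molecules, by 5.4 kcal/mol.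

Then come three levels from another family, taken basis set by basis set, beginning with M06-2X/6-31G(d). Here I note a barrier that comes to 19.0 kcal/mol in electronic energy above the separated molecules at M06-2X/6-31G(d)//B3LYP-D3(BJ)/def2-SVP in the gas phase, and with it a reaction energy that comes to -74.5 kcal/mol in electronic energy between the separate, relaxed molecules of the two sides at M06-2X/6-31G(d)//B3LYP-D3(BJ)/def2-SVP in the gas phase. Going from B3LYP-D3(BJ)/def2-SVP to M06-2X/6-31G(d)//B3LYP-D3(BJ)/def2-SVP, in electronic energy in the gas phase, raises the barrier, counted from the separated molecules, by 4.8 kcal/mol.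

On to M06-2X/6-311+G(d,p). On the same geometries I get a barrier that comes to 20.7 kcal/mol in electronic energy above the separated molecules at M06-2X/6-311+G(d,p)//B3LYP-D3(BJ)/def2-SVP in the gas phase, and with it a reaction energy that comes to -69.2 kcal/mol in electronic energy between the separate, relaxed molecules of the two sides at M06-2X/6-311+G(d,p)//B3LYP-D3(BJ)/def2-SVP in the gas phase. Going from B3LYP-D3(BJ)/def2-SVP to M06-2X/6-311+G(d,p)//B3LYP-D3(BJ)/def2-SVP, in electronic energy in the gas phase, raises the barrier, counted from the separated molecules, by 6.5 kcal/mol.

The third of the family is M06-2X/def2-TZVP. Write down a barrier that comes to 23.6 kcal/mol in electronic energy above the separated molecules at M06-2X/def2-TZVP//B3LYP-D3(BJ)/def2-SVP in the gas phase, along with a reaction energy that comes to -66.1 kcal/mol in electronic energy between the separate, relaxed molecules of the two sides at M06-2X/def2-TZVP//B3LYP-D3(BJ)/def2-SVP in the gas phase. Going from B3LYP-D3(BJ)/def2-SVP to M06-2X/def2-TZVP//B3LYP-D3(BJ)/def2-SVP, in electronic energy in the gas phase, raises the barrier, counted from the separated molecules, by 9.4 kcal/mol.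

One level remains, PBE0-D3(BJ)/def2-TZVP. For the saddle point, the entry is a barrier that comes to 17.6 kcal/mol in electronic energy above the separated molecules at PBE0-D3(BJ)/def2-TZVP//B3LYP-D3(BJ)/def2-SVP in the gas phase. For the two sides, I note a reaction energy that comes to -71.9 kcal/mol in electronic energy between the separate, relaxed molecules of the two sides at PBE0-D3(BJ)/def2-TZVP//B3LYP-D3(BJ)/def2-SVP in the gas phase. Going from B3LYP-D3(BJ)/def2-SVP to PBE0-D3(BJ)/def2-TZVP//B3LYP-D3(BJ)/def2-SVP, in electronic energy in the gas phase, raises the barrier, counted from the separated molecules, by 3.4 kcal/mol.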